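On the chain of three nitrogens in `C/[N:4]=[N+:8](\C)[N-:9]C(=O)OC`, N4 and N8 each bear a methyl group, N8 carries the formal positive charge, and N9 carries the formal negative charge and a methoxycarbonyl group. In `C/[N:4]=[N+:8](\C)[N-:9]C1CC1` the same chain has a cyclopropyl ring on N9, and that is the one change. The partner in both reactions is the alkyne `[CH:1]#[C:5]CF`, with a fluoromethyl group on C5 and a hydrogen on C1. The reaction as drawn is `COC(=O)[N-:9]/[N+:8](C)=[N:4]/C.FC[C:5]#[CH:1]>>COC(=O)[N:9]1[N:8](C)[N:4](C)[C:5](CF)=[CH:1]1`: N4-C5 and N9-C1 form, closing a ring of five atoms. The varied group sits directly on N9, an atom that gains a bond.

From the structures the forecaster reasoned that a cyclopropyl group would leave the negative charge concentrated on N9. It expected the carbonyl of the methoxycarbonyl group to pull that charge towards oxygen and to weaken the overlap with the alkyne. The forecaster argued that forming N9-C1 would also force the nitrogen to give up this conjugation at a cost in distortion energy. The forecaster concluded that the cyclopropyl member should have the lower barrier and that the gap should come to a definite figure.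

Energies are given in electronic energy at ωB97M-V/def2-TZVP//B3LYP-D3(BJ)/def2-SVP in the gas phase, unless something else is named, and a barrier is counted from the separated molecules. The blind forecast that the cyclopropyl member would have the lower barrier does not hold: the barrier in electronic energy above the separated molecules at ωB97M-V/def2-TZVP//B3LYP-D3(BJ)/def2-SVP in the gas phase for the methoxycarbonyl member, 9.7 kcal/mol, is lower than that for the cyclopropyl member, 14.0 kcal/mol. On the size of the gap, the blind forecast of 4.0 kcal/mol for the gap by which the cyclopropyl member would lie below the other, both barriers taken in electronic energy above the separated molecules at ωB97M-V/def2-TZVP//B3LYP-D3(BJ)/def2-SVP in the gas phase, came out 8.3 kcal/mol too large. From one member to the other, the barrier in electronic energy above the separated molecules at ωB97M-V/def2-TZVP//B3LYP-D3(BJ)/def2-SVP in the gas phase of the cyclopropyl member lies 4.3 kcal/mol above that of the methoxycarbonyl member. Beside it stands a second pair of barriers: the barrier in electronic energy above the separated molecules at B3LYP-D3(BJ)/def2-SVP in the gas phase for the methoxycarbonyl member, 4.4 kcal/mol, is lower than that for the cyclopropyl member, 9.8 kcal/mol. Each path ends in a ring, `COC(=O)N1C=C(CF)N(C)N1C` and `CN1C(CF)=CN(C2CC2)N1C` respectively, and there the reaction energy in electronic energy between the separate, relaxed molecules of the two sides at ωB97M-V/def2-TZVP//B3LYP-D3(BJ)/def2-SVP in the gas phase for the methoxycarbonyl member, -65.0 kcal/mol, is lower than that for the cyclopropyl member, -58.9 kcal/mol.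

Now to the transition states themselves, and to the atoms that meet there. By bond order is meant the Wiberg bond order in the IAO basis, by charge the IAO charge, at B3LYP-D3(BJ)/def2-SVP. The transition state is early in both members. The varied group stands on N9. The bond to ask about next is N9-C1, set against N4-C5 at the other end of the chain. N4-C5 at the transition state of the methoxycarbonyl member, 2.21 Å, is longer than N9-C1, 2.11 Å, and N4-C5 at the transition state of the cyclopropyl member, 2.18 Å, is longer than N9-C1, 2.09 Å. Between the members, the two members are about the same in the N4-C5 distance, the N9-C1 distance and the charge on C5, all at the transition state.

Next come the charges on the reacting atoms, beginning with the atom that bears the varied group. At N9, the charge on N9 at the transition state of the cyclopropyl member, -0.23 e, is more positive than that at the transition state of the methoxycarbonyl member, -0.27 e. At the alkyne terminus C1, the charge on C1 at the transition state of the methoxycarbonyl member, -0.18 e, is more positive than that at the transition state of the cyclopropyl member, -0.21 e. At the other end of the chain, the charge on N4 at the transition state of the methoxycarbonyl member, -0.19 e, is more positive than that at the transition state of the cyclopropyl member, -0.25 e. Does the charge on N4 go along with the barrier here? In this pair the lower barrier in electronic energy above the separated molecules at ωB97M-V/def2-TZVP//B3LYP-D3(BJ)/def2-SVP in the gas phase goes with the less negative charge on N4 at the transition state.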